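`C=C[N:3]=[N+:7]=[N-:1].COC[CH:2]=[C:8](C)C`

Two bonds have to be made in this step, N3-C8 and N1-C2, and none has to be broken outright; the reaction as drawn is `C=C[N:3]=[N+:7]=[N-:1].COC[CH:2]=[C:8](C)C>>C=C[N:3]1[N:7]=[N:1][C@H:2](COC)[C:8]1(C)C`. As drawn, from left to right, this step is a 1,3-dipolar cycloaddition of an azide to an alkene. The azide is a chain of three nitrogen atoms: N3 carries the vinyl group, N7 stands in the middle with a formal positive charge, and N1 is the terminal atom with a formal negative charge. In the alkene, C2 carries one hydrogen and the methoxymethyl group, while C8 carries two methyl groups. The labels pair the ends of the two chains: N3 goes to C8, the carbon with the two methyl groups, and N1 goes to C2, the carbon with the ether side chain. The drawn product holds a ring of five atoms, three nitrogens and two carbons. The vinyl group stays on N3, and both methyl groups stay on C8. C2 becomes a stereocentre, drawn with one configuration. The C8-C2 bond drops to a single bond, and the N3-N7 bond drops to a single bond. The one double bond of the ring is drawn between N7 and N1, and the formal charges of the azide are absent from the product.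

Throughout, energies are given in electronic energy at B3LYP-D3(BJ)/def2-SVP in the gas phase and a barrier is counted from the complex of the two partners, unless something else is named. Likewise, bond orders are Wiberg bond orders in the IAO basis. Two distances carry the account along the path, N3-C8 and N1-C2. How far apart do these atoms stand near the reactant end? 2% into the stretch of the path in which the bonds change, the electronic energy at B3LYP-D3(BJ)/def2-SVP in the gas phase stands at 11.2 kcal/mol above the complex of the two partners; N3-C8 is 2.55 Å long (bond order 0.05), N1-C2 is 2.60 Å long (0.05). Where does the transition state lie? The transition state lies at 40% of the stretch of the path in which the bonds change. How high is the barrier there? The calculation gives a barrier of 18.2 kcal/mol at B3LYP-D3(BJ)/def2-SVP in the gas phase, in electronic energy, above the complex of the two partners. Beside it stands a barrier of 23.4 kcal/mol at ωB97M-V/def2-TZVP//B3LYP-D3(BJ)/def2-SVP in the gas phase, in electronic energy, above the complex of the two partners. How far have the two forming bonds come at the transition state? Early or late is judged here by the bond orders: on average the two forming bonds have come 32% of their way at the transition state (early under 40%, late over 60%), which makes it early; the place on the way, in per cent of the stretch, is a second measure. The path runs in one stage. What lengths and bond orders do N3-C8 and N1-C2 reach in the forming ring? 97% into the stretch of the path in which the bonds change, the electronic energy at B3LYP-D3(BJ)/def2-SVP in the gas phase stands at 11.5 kcal/mol below the complex of the two partners; N3-C8 is 1.66 Å long (bond order 0.83), N1-C2 is 1.52 Å long (0.95). The point at 97% of that stretch is not the path's end: its energy stands 12.3 kcal/mol above the minimum at the product end of the path. The step carries a -23.8 kcal/mol reaction energy at B3LYP-D3(BJ)/def2-SVP in the gas phase, in electronic energy, between the minima at the two ends of the path.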